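In `CCC/[C:6](C)=[S+:8]/[O-:2].C1CC1[C:1]#[CH:7]>>CCC[C@@:6]1(C)[S:8][O:2][C:1](C2CC2)=[CH:7]1`, two bonds have to be made: C6-C7 and O2-C1. Nothing has to break outright: C6-S8 drops to a single bond, and C7-C1, a triple bond on the left, is a double bond on the right. S8-O2 is drawn single on both sides. The step drawn here, read from left to right, is a 1,3-dipolar cycloaddition of a sulfine (a thiocarbonyl oxide) to an alkyne. This sulfine has two forms, and this step starts from the one with the larger group on carbon across from the oxygen; its barrier and reaction energy count from that form alone.

Partner A is `CCC/[C:6](C)=[S+:8]/[O-:2]`, which bears O2, C6 and S8, and partner B is `[CH:7]#[C:1]C1CC1`, which bears C1 and C7. On the left, C6 carries a propyl group and a methyl group and is double-bonded to S8, which has a formal positive charge; O2, bonded to S8, has a formal negative charge. C1 carries the cyclopropyl ring and C7 a hydrogen. On the right, C6, S8, O2, C1 and C7 make up a ring of five atoms, and C6 carries four different groups.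

What has to be known? Is there an intermediate between the making of C6-C7 and the making of O2-C1, or one passage over one saddle point? The path has a single stage. How tight are the two contacts at that saddle point? The optimised structure has 2.12 Å for C6-C7 and 2.35 Å for O2-C1 at the transition state, against C6-C7 at 1.51 Å at the product end of the path and O2-C1 at 1.36 Å.

Distance alone leaves progress open, and a second measure helps: here the charges are IAO charges and the bond orders are of Wiberg's kind, in the IAO basis, at B3LYP-D3(BJ)/def2-SVP. Of the two new bonds, one ends at C6, which bears the propyl and methyl groups, the other at C1, which bears the cyclopropyl ring. How far has each come? C6-C7 has made 38% of its change in bond order at the transition state, and O2-C1 has made 21% of its change in bond order. In what sequence? Along the path C6-C7 changes before O2-C1. The two forming bonds have made 30% of their change in bond order on average at the transition state, and this is an early transition state. And the bonds already present among the reacting atoms? The saddle point has a bond order of 1.26 for C6-S8 at the transition state, a bond order of 2.44 for C7-C1 and a bond order of 1.15 for S8-O2.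

Which partner gives electrons? Two orbital pairings are open, and the gap from the HOMO of partner A to the LUMO of partner B at B3LYP-D3(BJ)/def2-SVP, 7.2 eV, is larger than the gap from the HOMO of partner B to the LUMO of partner A at B3LYP-D3(BJ)/def2-SVP, 5.1 eV. As for the charge itself, partner B has given up 0.06 e of charge at the transition state.

How high is the climb? Here the level is ωB97M-V/def2-TZVP//B3LYP-D3(BJ)/def2-SVP in the gas phase, energies are told in electronic energy and a barrier is measured from the complex of the two partners, save where something else is named. The calculation gives a barrier that comes to 28.3 kcal/mol above the complex of the two partners, in electronic energy at ωB97M-V/def2-TZVP//B3LYP-D3(BJ)/def2-SVP in the gas phase. What does it cost to bend each partner into shape? The 17.7 kcal/mol of electronic energy to distort partner A, the 8.8 kcal/mol of electronic energy to distort partner B and the electronic interaction energy of -12.3 kcal/mol between them add up to the barrier of 14.2 kcal/mol in electronic energy above the separated molecules at B3LYP-D3(BJ)/def2-SVP in the gas phase. Where does the step end? The path closes with a -44.1 kcal/mol reaction energy between the minima at the two ends of the path, in electronic energy at ωB97M-V/def2-TZVP//B3LYP-D3(BJ)/def2-SVP in the gas phase.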